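`CCO[C@@]1(C)C[C@:9]2(C)[N:2]=[CH:8][C@H:3]1[N:4]=[N:5]2`

C9 carries a methyl group, the ring methylene and the imine nitrogen N2, and its fourth bond goes to N5. C3 carries a hydrogen, the imine carbon C8 and the ether-bearing carbon with its ethoxy and methyl groups, and its fourth bond goes to N4. N4 and N5 are joined by a double bond, and N2 is joined to C8 by another. So C9 and C3 are linked by three bridges: N5 with N4, N2 with C8, and the methylene with the ether-bearing carbon.

The step as drawn is `CCO[C@@]1(C)C[C@:9]2(C)[N:2]=[CH:8][C@H:3]1[N:4]=[N:5]2>>CCO[C@@]1(C)C[C:9](C)=[N:2][CH:8]=[CH:3]1.[N:4]#[N:5]`. C9-N5 and N4-C3 break, and dinitrogen leaves `CCO[C@]1(C)[CH:3]=[CH:8][N:2]=[C:9](C)C1` behind. C9-N2 rises to a double bond, C3-C8 rises to a double bond, C8-N2 drops to a single bond, and N5-N4 rises to the triple bond of dinitrogen. The drawing stops there. What has to be known? How high is the pass, where on the path does it lie, does one breaking bond run ahead of the other, and does anything stop between the two ends?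

From the structures one would expect the two breaking bonds to behave differently. The forecaster argued that a carbon should take on electron deficiency or radical character as its bond to nitrogen stretches. It reasoned that C9 should support this better on account of its substitution and the lone pair on N2. The forecaster concluded that C9-N5 would lengthen first and that N4-C3 would follow in the same event. It expected a single stage with no intermediate. The forecaster thought that two bonds had to weaken before dinitrogen would pay back any energy, and it judged the height of the barrier from that. It judged that the transition state would lie central in bond-breaking terms.

Each of these claims needs a number behind it, and the numbers need terms. Energies are given in electronic energy at B3LYP-D3(BJ)/def2-SVP in the gas phase, unless something else is named, and a barrier is counted from the minimum at the reactant end of the path. The bond orders are of Wiberg's kind, in the IAO basis.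

Start near the reactant end of the stretch and watch the two bonds at C9 and C3. At 2% of the stretch of the path in which the bonds change the electronic energy at B3LYP-D3(BJ)/def2-SVP in the gas phase is 1.5 kcal/mol above the minimum at the reactant end of the path, with C9-N5 at 1.58 Å (bond order 0.85), N4-C3 at 1.57 Å (0.87).

Next, the height of the pass: how much energy stands between this reactant and the products? The calculation finds a barrier in electronic energy above the minimum at the reactant end of the path at B3LYP-D3(BJ)/def2-SVP in the gas phase that comes to 6.8 kcal/mol. The same pass, with energies from a second method, appears as a barrier in electronic energy above the minimum at the reactant end of the path at ωB97M-V/def2-TZVP//B3LYP-D3(BJ)/def2-SVP in the gas phase that comes to 10.1 kcal/mol. The blind forecast of 28.0 kcal/mol for the barrier in electronic energy above the minimum at the reactant end of the path at B3LYP-D3(BJ)/def2-SVP in the gas phase was 21.2 kcal/mol too high.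

Where on the path does that top stand? The transition state lies at 26% of the stretch of the path in which the bonds change. The blind forecast that the transition state would be central does not hold: judged by how far the bond changes have come, the transition state is early.

Now the sequence: does one breaking bond run ahead of the other? C9-N5 is half changed at 34% of the stretch of the path in which the bonds change, and N4-C3 is half changed at 33% of that stretch. N4-C3 and C9-N5 are about equally far along at the transition state. The blind forecast that C9-N5 would change before N4-C3 along the path does not hold: along the path N4-C3 and C9-N5 change together.

Then the shape of the path: the forecast that the path would run in one stage holds: the path has a single stage.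

And what remains of the two breaking bonds at the product end of the stretch? At 98% of the stretch of the path in which the bonds change the electronic energy at B3LYP-D3(BJ)/def2-SVP in the gas phase is 21.5 kcal/mol below the minimum at the reactant end of the path, with C9-N5 at 2.49 Å (bond order 0.05), N4-C3 at 2.53 Å (0.05).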